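Groups at the reacting atoms, read off the drawing of this step: `CN(C)C(=O)[C@]1(C)C[C@@H:5]2[N:3]=[N:4][C@@:2]1(C)[N:7]=[N:1]2>>CN(C)C(=O)[C@]1(C)C[CH:5]=[N:3][N:4]=[C:2]1C.[N:1]#[N:7]`. C2 carries a methyl group and C5 carries one hydrogen. Next to C2 on the carbon bridge stands a quaternary ring carbon, which bears a second methyl group and the dimethylamide group. Next to C5 on that bridge stands a methylene. The dimethylamide group is therefore one atom away from C2 and sits on no reacting atom itself. N1, N3, N4 and N7 carry no substituents, and the drawing has no formal charges.

The step drawn here, read from left to right, is a retro-Diels-Alder loss of dinitrogen from the bicyclic adduct of an azine and an alkene.

Layout of the reactant: C2 and C5 are the bridgeheads, joined by three bridges of two atoms each. One bridge is N3-N4, drawn as a double bond. One is N7-N1, also drawn as a double bond. The third is the carbon bridge made of the quaternary carbon and the methylene. Each pair of bridges closes a six-membered ring, so the drawing holds three six-membered rings.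

Now the bond changes. Two bonds break: C2-N7 and N1-C5. Each is a carbon-nitrogen single bond running from a bridgehead into the same bridge, so breaking them releases N7 and N1 as one molecule of dinitrogen, and N7-N1 rises to a triple bond. No bond forms between atoms that were unconnected in the reactant. The remaining changes are changes of order along existing bonds: C2-N4 rises to a double bond, C5-N3 rises to a double bond, and N3-N4 drops to a single bond.

Bookkeeping at the two carbons: C2 starts with four neighbours, namely the methyl group, the quaternary carbon, N4 and N7, and ends with three. C5 starts with its hydrogen, the methylene, N3 and N1, and also ends with three. The organic product is a single six-membered ring running C2, N4, N3, C5, the methylene and the quaternary carbon. Its two carbon-nitrogen double bonds are joined through N3-N4. C2 keeps its methyl group, C5 keeps its hydrogen, and the quaternary carbon keeps its methyl group and the dimethylamide group.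

Counted from the minimum at the reactant end of the path, the energies are electronic, at B3LYP-D3(BJ)/def2-SVP in the gas phase; how far a bond has come is measured by the share made of its change in Wiberg bond order from end to end of the path. 8.0 kcal/mol is the barrier, -41.6 kcal/mol the reaction energy. The saddle point has C2-N7 at 1.84 Å (bond order 0.55) and N1-C5 at 1.76 Å (bond order 0.61). There the two breaking bonds have come 40% of their way on the mean; in its class, 376 steps computed alike, the median is 39% and eight of ten lie between 36% and 42%: this step lies inside that span. Up to a reaction energy of -35.3 kcal/mol, their median, these steps make up the more downhill half, with saddle points at a median of 38%; the other half at 39%: within a point of each other: in this class the two halves do not part; this step is of the more downhill half. Three classes, computed alike and ordered by their median reaction energies, each with that median and, behind it, the median of how far the bonds have come at its saddle points: this step's class, 376 steps: -35.3 kcal/mol, 39%; a 4 pi electrocyclic ring closure of a pentadienyl cation, 185 steps: -20.9 kcal/mol, 29%; a selenoxide syn elimination, 78 steps: -6.5 kcal/mol, 46%. In this step's class the bonds have come within 3 points of the class's median in eight of ten or more of the steps: so much to allow for on a next step of the class.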